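`[CH2:8]=[NH+:4][CH2-:1].CCC/[CH:7]=[CH:3]\C`

I start with the ring: five atoms, C8, N4, C1, C7 and C3, and every change I care about runs around it. The reaction as drawn is `[CH2:8]=[NH+:4][CH2-:1].CCC/[CH:7]=[CH:3]\C>>CCC[C@@H:7]1[CH2:1][NH:4][CH2:8][C@@H:3]1C`. As drawn, from left to right, this step is a 1,3-dipolar cycloaddition of an azomethine ylide to an alkene.

Now the left partner. C8 is a methylene end, joined by a double bond to N4. N4 carries a hydrogen and the formal positive charge. C1 is the other methylene end, singly bonded to N4, and it carries the formal negative charge. That gives me a chain of three atoms.

Next the right partner. C7 and C3 share the double bond. C3 bears a methyl group. C7 bears a propyl group. The two groups stand cis as drawn.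

Now I match the ends. C8 has to reach C3: C8-C3 forms. C1 has to reach C7: C1-C7 forms. That makes two new bonds, and they close the ring. C3-C7 drops to a single bond. C8-N4 drops to a single bond. In the drawn product N4 keeps its hydrogen and has no formal charge. The methyl group stays on C3 and the propyl group stays on C7. The calculation has this ring exo at the transition state, with methyl as the reference group.

I need my terms fixed. What follows is electronic energy at B3LYP-D3(BJ)/def2-SVP in the gas phase, with each barrier counted from the complex of the two partners, wherever nothing else is named. Also, by bond order is meant the Wiberg bond order in the IAO basis, by charge the IAO charge.

I look at C8 and C3, then at C1 and C7. 2% of the way along the stretch of the path in which the bonds change, the electronic energy at B3LYP-D3(BJ)/def2-SVP in the gas phase lies 1.3 kcal/mol above the complex of the two partners; C8-C3 measures 2.83 Å (bond order 0.08), C1-C7 measures 2.82 Å (0.08).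

Where does the transition state lie? The transition state is reached at 34% of the stretch of the path in which the bonds change. How high does it stand? The calculation gives a barrier of 3.6 kcal/mol above the complex of the two partners, in electronic energy at B3LYP-D3(BJ)/def2-SVP in the gas phase. Beside it I set a barrier of 4.8 kcal/mol above the complex of the two partners, in electronic energy at ωB97M-V/def2-TZVP//B3LYP-D3(BJ)/def2-SVP in the gas phase.

How far have the bond changes come there? Judged by how far the bond changes have come at the transition state, 24% on average (under 40% early, over 60% late), the transition state is early; the per cent of the stretch says where it lies on the way, which is another measure. Which of C8-C3 and C1-C7 has come further at that saddle point? C8-C3 and C1-C7 are about equally far along at the transition state. Do the two bonds change together or one after the other? Along the path C8-C3 and C1-C7 change together. At what point does each reach its midpoint? C8-C3 is half changed at 53% of the stretch of the path in which the bonds change, and C1-C7 is half changed at 54% of that stretch.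

I turn to C8-C3 and C1-C7 again. 74% of the way along the stretch of the path in which the bonds change, the electronic energy at B3LYP-D3(BJ)/def2-SVP in the gas phase lies 18.0 kcal/mol below the complex of the two partners; C8-C3 measures 1.99 Å (bond order 0.76), C1-C7 measures 2.01 Å (0.76).

The point at 74% of that stretch is not the path's end: its energy stands 42.3 kcal/mol above the minimum at the product end of the path. The calculation gives a reaction energy of -60.3 kcal/mol between the minima at the two ends of the path, in electronic energy at B3LYP-D3(BJ)/def2-SVP in the gas phase. For steps much like this one the more reliable ωB97M-V/def2-TZVP puts the reaction energy about 8 kcal/mol lower than B3LYP-D3(BJ)/def2-SVP does, which would make it about -68 kcal/mol for this step.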